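The step `O=[C:5]=[C:4](Cl)Cl.CC[C:3]#[C:8]F>>CC[C:3]1=[C:8](F)[C:4](Cl)(Cl)[C:5]1=O` needs two new bonds, C4-C8 and C5-C3. No bond is drawn as breaking outright. C4-C5 drops to a single bond, and C3-C8, triple on the left, stands as a double bond on the right. C3 carries the ethyl group, C8 the fluorine, C4 both chlorines and C5 the carbonyl oxygen, so the carbons C3, C8, C4 and C5 close into a four-membered ring in the product. As drawn, from left to right, this step is a [2+2] cycloaddition of a ketene with an alkyne to a cyclobutenone.

The saddle point of this step and the minima on both sides were optimised at B3LYP-D3(BJ)/def2-SVP. Every other level named below is a single point on those geometries: the structures stay untouched and only the energy is evaluated anew. How high does this saddle point stand above the separated molecules? How far does that number differ from one level to the next? And what becomes of the reaction energy on the same structures?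

For what comes next, energies are given in electronic energy at B3LYP-D3(BJ)/def2-SVP in the gas phase and a barrier is counted from the separated molecules, unless something else is named.

The shifts come first, each counted from the geometry's own level. The opening single point keeps the basis set and carries the plain functional name. In electronic energy in the gas phase, the change from B3LYP-D3(BJ)/def2-SVP to B3LYP/def2-SVP//B3LYP-D3(BJ)/def2-SVP raises the barrier, counted from the separated molecules, by 7.2 kcal/mol. The next one exchanges the basis set alone. In electronic energy in the gas phase, the change from B3LYP-D3(BJ)/def2-SVP to B3LYP-D3(BJ)/6-31G(d)//B3LYP-D3(BJ)/def2-SVP lowers the barrier, counted from the separated molecules, by 2.3 kcal/mol. Another level keeps the basis set of the geometry and carries a different functional. In electronic energy in the gas phase, the change from B3LYP-D3(BJ)/def2-SVP to PBE0-D3(BJ)/def2-SVP//B3LYP-D3(BJ)/def2-SVP lowers the barrier, counted from the separated molecules, by 3.0 kcal/mol. The remaining level differs in functional and basis set both. In electronic energy in the gas phase, the change from B3LYP-D3(BJ)/def2-SVP to ωB97X-D/6-311+G(d,p)//B3LYP-D3(BJ)/def2-SVP raises the barrier, counted from the separated molecules, by 5.4 kcal/mol.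

Now the barriers themselves, in the same order of levels. The reference is a 10.8 kcal/mol barrier in electronic energy above the separated molecules at B3LYP-D3(BJ)/def2-SVP in the gas phase. The opening single point gives an 18.0 kcal/mol barrier in electronic energy above the separated molecules at B3LYP/def2-SVP//B3LYP-D3(BJ)/def2-SVP in the gas phase. With the exchanged basis set, the calculation has an 8.5 kcal/mol barrier in electronic energy above the separated molecules at B3LYP-D3(BJ)/6-31G(d)//B3LYP-D3(BJ)/def2-SVP in the gas phase. The different functional comes with a 7.8 kcal/mol barrier in electronic energy above the separated molecules at PBE0-D3(BJ)/def2-SVP//B3LYP-D3(BJ)/def2-SVP in the gas phase. The remaining level closes the series with a 16.2 kcal/mol barrier in electronic energy above the separated molecules at ωB97X-D/6-311+G(d,p)//B3LYP-D3(BJ)/def2-SVP in the gas phase.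

The two ends of the step remain, the separate molecules on the left and the ring on the right. The reference here is a reaction energy of -71.8 kcal/mol in electronic energy between the separate, relaxed molecules of the two sides at B3LYP-D3(BJ)/def2-SVP in the gas phase. The single points, in the same order, begin with a reaction energy of -66.1 kcal/mol in electronic energy between the separate, relaxed molecules of the two sides at B3LYP/def2-SVP//B3LYP-D3(BJ)/def2-SVP in the gas phase. Next stands a reaction energy of -75.0 kcal/mol in electronic energy between the separate, relaxed molecules of the two sides at B3LYP-D3(BJ)/6-31G(d)//B3LYP-D3(BJ)/def2-SVP in the gas phase. Then comes a reaction energy of -80.7 kcal/mol in electronic energy between the separate, relaxed molecules of the two sides at PBE0-D3(BJ)/def2-SVP//B3LYP-D3(BJ)/def2-SVP in the gas phase. The series ends with a reaction energy of -74.1 kcal/mol in electronic energy between the separate, relaxed molecules of the two sides at ωB97X-D/6-311+G(d,p)//B3LYP-D3(BJ)/def2-SVP in the gas phase.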